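The forecaster thought at once of a cycloaddition that would close a four-membered ring from these two molecules. Keep the drawn structures in front of you while we follow that thought. Partner A is `O=[C:9]=[CH:3]F`, which bears C3 and C9, and partner B is `[O:7]=[CH:8]CC1OCCO1`, which bears O7 and C8. Now read the product as drawn. C3 still bears its fluorine, C8 still bears the methylene that leads to the dioxolane ring, and the new ring runs through C9, C3, C8 and O7. Two bonds form, C3-C8 and C9-O7.

Which atoms would seek each other out? The forecaster reasoned that C9 would be highly electrophilic. It reasoned that the fluorine on C3 would raise that electrophilicity further. O7 was expected to be the nucleophilic end of its partner, and the approach of O7 to C9 was expected to lead the way. The forecaster thought C3 and C8 were the less polarized termini, so C3-C8 should form substantially only once the oxygen-to-carbon bond had developed.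

What lengths would you write down from that? A fairly short C9-O7 distance should stand beside a still long C3-C8 distance. And the overall look of the saddle point? The forecaster judged that both bonds would be partial there, and it concluded that the transition state would be central between complex and product. What about the height of the climb? The forecaster argued that the aldehyde would be a poor nucleophile. It argued that closing so small a ring would cost energy. It reasoned that the fluorine would lower that cost somewhat by making C9 more reactive.

Now turn to the computed path. Along the path the bonds change in one stage. What distances does the saddle point have? The optimised structure has C3-C8 at 2.46 Å at the transition state, and the forecast of 2.30 Å for C3-C8 was 0.16 Å too short. Look across the ring at the other new bond, where you find C9-O7 at 1.74 Å, and the forecast of 1.90 Å for C9-O7 was 0.16 Å too long. Where the path ends the ring is closed, with C3-C8 at 1.54 Å at the product end of the path and C9-O7 at 1.37 Å.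

How much bonding do those distances carry? Charges are IAO charges and bond orders are Wiberg bond orders in the IAO basis, at B3LYP-D3(BJ)/def2-SVP. On the two new bonds you read a bond order of 0.23 for C3-C8 at the transition state and a bond order of 0.47 for C9-O7. And the bonds that each partner brought along? Here you read a bond order of 1.39 for C3-C9 and a bond order of 1.49 for C8-O7. How far has each new bond come? C3-C8 stands at 23% of its change in bond order. C9-O7 stands at 45% of its change in bond order. On average the two forming bonds stand at 34% of their change in bond order, and the blind forecast that the transition state would be central does not hold: the transition state is early.

Now for the energetics. What follows is electronic energy at ωB97M-V/def2-TZVP on geometries from B3LYP-D3(BJ)/def2-SVP in the gas phase wherever nothing else is named, with each barrier counted from the complex of the two partners. Which pair of frontier orbitals stands closer? On one side you have the HOMO of partner B at -6.7 eV at B3LYP-D3(BJ)/def2-SVP facing the LUMO of partner A at -2.3 eV at B3LYP-D3(BJ)/def2-SVP. On the other side you have the HOMO of partner A at -6.6 eV at B3LYP-D3(BJ)/def2-SVP facing the LUMO of partner B at -0.6 eV at B3LYP-D3(BJ)/def2-SVP. The gap from the HOMO of partner B to the LUMO of partner A at B3LYP-D3(BJ)/def2-SVP, 4.5 eV, is smaller than the gap from the HOMO of partner A to the LUMO of partner B at B3LYP-D3(BJ)/def2-SVP, 5.9 eV. And where does the charge go? Partner B has given up 0.11 e of charge at the transition state, and partner A has taken up 0.11 e of charge at the transition state. Look at the reacting atoms of partner B on their own. Its carbon shows 0.28 e on C8 at the reactant end of the path beside 0.23 e on C8 at the transition state. Its oxygen shows -0.38 e on O7 at the reactant end of the path beside -0.33 e on O7 at the transition state.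

What does it cost to bring each partner into shape for the saddle point? The electronic distortion energy of partner A at B3LYP-D3(BJ)/def2-SVP in the gas phase, 17.1 kcal/mol, is larger than that of partner B, 4.8 kcal/mol. What pays for that cost? Against it stands an electronic interaction energy of -17.5 kcal/mol between the two distorted partners at the transition state at B3LYP-D3(BJ)/def2-SVP in the gas phase. The 17.1 kcal/mol of electronic energy to distort partner A, the 4.8 kcal/mol of electronic energy to distort partner B and the electronic interaction energy of -17.5 kcal/mol between them add up to the barrier of 4.4 kcal/mol in electronic energy above the separated molecules at B3LYP-D3(BJ)/def2-SVP in the gas phase.

What does the whole step deliver, from one end of the path to the other? You get a reaction energy in electronic energy between the minima at the two ends of the path at ωB97M-V/def2-TZVP//B3LYP-D3(BJ)/def2-SVP in the gas phase that comes to -41.8 kcal/mol. And how high is the climb from the complex, the question we left open? The calculation arrives at a barrier of 15.7 kcal/mol in electronic energy above the complex of the two partners at ωB97M-V/def2-TZVP//B3LYP-D3(BJ)/def2-SVP in the gas phase. The blind forecast of 27.0 kcal/mol for the barrier in electronic energy above the complex of the two partners at ωB97M-V/def2-TZVP//B3LYP-D3(BJ)/def2-SVP in the gas phase was 11.3 kcal/mol too high.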